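Two bonds have to be made and one has to be broken in the reaction `C[C:9](C)=[O+:6][O-:5].Brc1ccc(C[OH:1])cc1>>C[C:9](C)([O:6][OH:5])[O:1]Cc1ccc(Br)cc1`: C9-O1 and O5-H1 form, and O1-H1 breaks. As drawn, from left to right, this step is a gas-phase addition of the O-H bond of a single water or alcohol molecule across a carbonyl oxide. In `C[C:9](C)=[O+:6][O-:5]`, C9 bears two methyl groups and is joined by a double bond to O6, which carries the formal positive charge; O6 is bonded to O5, which carries the formal negative charge. In `[OH:1]Cc1ccc(Br)cc1`, O1 carries H1 and a methylene group, and that methylene group is attached to a benzene ring with bromine para to it. Three oxygen atoms take part: O1 from the alcohol, O5 and O6 from the other reactant. In `C[C:9](C)([O:6][OH:5])[O:1]Cc1ccc(Br)cc1`, C9 has four single bonds: to its two methyl carbons, to O1 and to O6. C9-O6 drops to a single bond, O6 stays bonded to O5, and the former H1 sits on O5. Neither O6 nor O5 carries a formal charge there. The hydrogen H1 thus moves from O1 to O5, and O1 ends up joined to C9 and to the methylene group. The two methyl groups and the bromine-bearing ring appear unchanged in the product as drawn. The drawings leave open where the transition state lies and how the bonds change relative to each other.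

By bond order is meant the Wiberg bond order in the IAO basis. What follows is electronic energy at B3LYP-D3(BJ)/def2-SVP in the gas phase wherever nothing else is named, with each barrier counted from the complex of the two partners. The path runs in one stage. The atoms to look at are H1, with its old partner O1 and its new partner O5, and C9, the new partner of O1. 25% into the stretch of the path in which the bonds change, the electronic energy at B3LYP-D3(BJ)/def2-SVP in the gas phase stands at 8.5 kcal/mol above the complex of the two partners; C9-O1 is 2.09 Å long (bond order 0.24), O5-H1 is 1.55 Å long (0.22), O1-H1 is 1.04 Å long (0.66). Where does the transition state lie? The transition state lies at 34% of the stretch of the path in which the bonds change. The climb to it is computed as a barrier in electronic energy above the complex of the two partners at B3LYP-D3(BJ)/def2-SVP in the gas phase that comes to 9.0 kcal/mol. Beside it stands a barrier in electronic energy above the complex of the two partners at ωB97M-V/def2-TZVP//B3LYP-D3(BJ)/def2-SVP in the gas phase that comes to 8.6 kcal/mol. How far have C9-O1, O5-H1 and O1-H1 come there? The three forming and breaking bonds have made 28% of their change in bond order at the transition state, on average: by that measure (under 40% early, over 60% late) it is early; where it lies on the way, in per cent of the stretch, is another measure. Do O5-H1 and O1-H1 change in concert or one after the other? Along the path O5-H1 and O1-H1 change together. Is either of the two further along at the transition state? O5-H1 and O1-H1 are about equally far along at the transition state. Beyond the transition state, H1 and C9 remain the atoms to look at. 51% into the stretch of the path in which the bonds change, the electronic energy at B3LYP-D3(BJ)/def2-SVP in the gas phase stands at 1.2 kcal/mol above the complex of the two partners; C9-O1 is 1.89 Å long (bond order 0.58), O5-H1 is 1.03 Å long (0.66), O1-H1 is 1.48 Å long (0.22). The point at 51% of that stretch is not the path's end: its energy stands 28.2 kcal/mol above the minimum at the product end of the path. The calculation gives a -27.0 kcal/mol reaction energy in electronic energy between the minima at the two ends of the path at B3LYP-D3(BJ)/def2-SVP in the gas phase.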